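How far along its path does the saddle point of this step lie, and does the step go with the others of its class?

Let us begin at the reactant end of the path, where every bond is still as drawn. The reaction as drawn is `CC(C)O[C:4](=[O:5])[CH2:7][Si:2](C)(C)C>>CC(C)O[C:4]([O:5][Si:2](C)(C)C)=[CH2:7]`. As drawn, from left to right, this step is a 1,3-shift of a silyl group from carbon to oxygen.

The molecule at this end, `CC(C)O[C:4](=[O:5])[CH2:7][Si:2](C)(C)C`, is the isopropyl ester of trimethylsilylacetic acid. Read it from the silicon outward. Si2 carries three methyl groups, and its fourth bond goes to C7. C7 is a methylene carbon: it carries two hydrogens and is bonded to Si2 and to C4. C4 is the ester carbon. It holds O5 by a double bond, and it holds C7 and the oxygen of the isopropoxy group by single bonds. O5 has no other partner at this end of the path. The four reacting atoms are joined in a chain, Si2, C7, C4, O5, with silicon at one end and the carbonyl oxygen at the other.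

Now go to the other end of the path, `[CH2:7]=[C:4](OC(C)C)[O:5][Si:2](C)(C)C`. Here Si2 stands on O5, with its three methyl groups. C4 holds O5 and the isopropoxy oxygen by single bonds and C7 by a double bond, and C7 is now a terminal methylene group. The product is a silyl ketene acetal: one alkene carbon bears two oxygens, one with the isopropyl group on it and the other with the trimethylsilyl group.

Compare the two structures bond by bond. Si2-O5 forms. Si2-C7 breaks. C7-C4 rises to a double bond. C4-O5 drops to a single bond. One bond forms, one breaks, and two change their order, all in the same step. Si2 is the atom that moves: it is bonded to C7 at one end of the path and to O5 at the other. The three methyl groups on Si2 and the two hydrogens on C7 stay on their atoms from one end of the path to the other, and the isopropoxy group stays on C4.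

How far a bond has come means the share that it has made of its change in Wiberg bond order between the path's two ends; energies are electronic, at B3LYP-D3(BJ)/def2-SVP, in the gas phase, counted from the minimum at the reactant end of the path. This step's barrier is 40.0 kcal/mol and its reaction energy +8.4 kcal/mol. The saddle point has Si2-O5 at 1.96 Å (bond order 0.42) and Si2-C7 at 2.34 Å (bond order 0.36). At the saddle point the two forming and breaking bonds have come 57% of their way on the mean; its class, 136 steps computed alike, has a median of 54%, with eight of ten from 52% to 55%: this step lies over the upper end of that span. Cut in two at their median reaction energy, -7.9 kcal/mol, these steps stand so: the more downhill half has its saddle points at a median of 53%, the other half at 54%: within a point of each other: in this class the two halves do not part; this step is of the less downhill half. Three classes, computed alike and ordered by their median reaction energies, each with that median and, behind it, the median of how far the bonds have come at its saddle points: a hydride shift from boron to carbon in the Lewis adduct of a borane and a carbonyl compound, 180 steps: -37.6 kcal/mol, 11%; an uncatalysed four-centre hydrosilylation of carbon dioxide, 39 steps: -12.1 kcal/mol, 49%; this step's class, 136 steps: -7.9 kcal/mol, 54%. In this step's class the bonds have come within 2 points of the class's median in eight of ten or more of the steps: so much to allow for on a next step of the class.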